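`[CH2:4]1[CH2:5][N:3]([C@@H:6]([CH2:7][N:9]1[C:2](=[O:1])Nc1c(cccc1)Cl)[c:8]1ccccc1)C(Nc1ccccc1Cl)=O`

You asked how this molecule moves, and the answer starts at the ring C4-C5-N3-C6-C7-N9, the part that folds. Here is the whole structure: `[CH2:4]1[CH2:5][N:3]([C@@H:6]([CH2:7][N:9]1[C:2](=[O:1])Nc1c(cccc1)Cl)[c:8]1ccccc1)C(Nc1ccccc1Cl)=O`. The motion is a piperazine ring leaving its chair. Every atom of that ring keeps the same neighbours throughout, and the start and end are drawn alike; what alters is the fold of the ring alone. Both energies and geometries were computed with OrbMol v2 (a neural network potential).

Now read the drawing around the ring. N3 and N9 face each other across it, and C4, C5 and C7 carry only hydrogens outside the ring. C6 sits between N3 and C7. It is a stereocentre and the only ring carbon with a substituent, a phenyl ring attached through C8. Both ring nitrogens carry the same urea arm. On N9 the arm begins at C2, which holds O1 as its carbonyl oxygen and continues through an amide nitrogen to a benzene ring with chlorine beside the point of attachment. The arm on N3 repeats this pattern with unlabelled atoms. N3 has C6 as a direct neighbour, while N9 has C7 between itself and C6.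

The drawing leaves several things open. Where does the phenyl ring stand at the start? What shapes lie at the ends of the path? Do the ring nitrogens stay pyramidal or go flat on the way over? How does the urea arm on N9 sit at the top of the path? What does the journey cost in each direction?

In the chair, C8 on C6 is axial. The path starts from this chair, which need not be the lower one. From the chair the ring moves to a boat-like form. Between these ends the path crosses a single saddle point. The potential stands in for ωB97M-V/def2-TZVPD.

Begin the tour of the nitrogens beside the phenyl-bearing carbon. The angle sum at N3 is about 355° in the chair, 360° at the saddle and about 360° in the boat-like form. Then cross the ring. At the transition state the total of the bond angles around N9 comes to 359°; it is about 350° in the chair and about 355° in the boat-like form. At the transition state the tilt about C2-N9, counted from flat, comes to about 10°.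

Counting starts at the first minimum, in gas-phase electronic energy. The path makes a climb of 4.0 kcal/mol to the saddle point. The barrier belongs to one starting conformer. The boat-like form faces a return barrier of 6.5 kcal/mol. The step ends 2.5 kcal/mol below its start. This is the first leg of a ring inversion; the way on to the other chair was not computed.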